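A: Start with the drawing: `CC(=O)[C:8]1=[CH:9][C@@H:1](C)[O:4][C:3](=O)[CH2:7]1>>CC(=O)[C:8](/[CH:9]=[CH:1]\C)=[CH2:7].O=[C:3]=[O:4]`. The reactant is a six-membered ring. An acetyl group sits on C8 and a methyl group on C1. C7 is a methylene between C8 and the carbonyl carbon C3, and the ring oxygen O4 joins C3 to C1.

B: Which bonds change?

A: C7-C3 breaks and C1-O4 breaks. C7-C8 rises to a double bond, C9-C1 rises to a double bond, and C8-C9 drops to a single bond. O4-C3 rises to a double bond, and C3 leaves with both its oxygens. The step drawn here, read from left to right, is a retro-hetero-Diels-Alder loss of carbon dioxide from a 3,6-dihydro-2-pyranone to a diene.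

B: What should one expect for the climb, from the structures alone?

A: The forecaster reasoned that two strong sigma bonds had to stretch before any gain from carbon dioxide would be felt. The acetyl group should stay conjugated on both sides, so it should neither raise nor lower the barrier strongly.

B: And for the whole step?

A: The forecaster reasoned that carbon dioxide and a conjugated diene would make the step downhill in electronic energy.

B: Then to the numbers. How high is the climb?

A: Energies are given in electronic energy at ωB97M-V/def2-TZVP//B3LYP-D3(BJ)/def2-SVP in the gas phase, unless something else is named, and a barrier is counted from the reactant at its lowest located minimum. The calculation arrives at a 51.1 kcal/mol barrier in electronic energy above the reactant at its lowest located minimum at ωB97M-V/def2-TZVP//B3LYP-D3(BJ)/def2-SVP in the gas phase. The blind forecast of 38.0 kcal/mol for the barrier in electronic energy above the reactant at its lowest located minimum at ωB97M-V/def2-TZVP//B3LYP-D3(BJ)/def2-SVP in the gas phase lies 13.1 kcal/mol under the calculated value.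

B: Is there another place to count from?

A: A second starting point lies on the path itself, and from it the climb comes to a 49.7 kcal/mol barrier in electronic energy above the minimum at the reactant end of the path at ωB97M-V/def2-TZVP//B3LYP-D3(BJ)/def2-SVP in the gas phase.

B: Now keep the geometries and change the level.

A: On the geometries optimised at B3LYP-D3(BJ)/def2-SVP, the saddle point's and those of the minima on both sides, the barrier in electronic energy above the reactant at its lowest located minimum in the gas phase comes to 44.2 kcal/mol at B3LYP-D3(BJ)/def2-SVP, 41.9 kcal/mol at B3LYP-D3(BJ)/def2-TZVP, 53.7 kcal/mol at M06-2X/6-31G(d), 47.8 kcal/mol at PBE0-D3(BJ)/def2-TZVP and 51.1 kcal/mol at ωB97M-V/def2-TZVP.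

B: How does each one compare with the level that made the geometries?

A: Set against B3LYP-D3(BJ)/def2-SVP, B3LYP-D3(BJ)/def2-TZVP//B3LYP-D3(BJ)/def2-SVP lowers the barrier, counted from the reactant at its lowest located minimum, by 2.3 kcal/mol, both in electronic energy in the gas phase. Next, set against B3LYP-D3(BJ)/def2-SVP, M06-2X/6-31G(d)//B3LYP-D3(BJ)/def2-SVP raises the barrier, counted from the reactant at its lowest located minimum, by 9.5 kcal/mol, both in electronic energy in the gas phase. Finally, set against B3LYP-D3(BJ)/def2-SVP, PBE0-D3(BJ)/def2-TZVP//B3LYP-D3(BJ)/def2-SVP raises the barrier, counted from the reactant at its lowest located minimum, by 3.6 kcal/mol, both in electronic energy in the gas phase.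

B: And with a continuum around the molecule?

A: Going from the gas phase to a conductor-like polarizable continuum model of acetonitrile at B3LYP-D3(BJ)/def2-SVP, in electronic energy, moves the barrier, counted from the reactant at its lowest located minimum, by 0.7 kcal/mol, which counts as about the same. With the second model of that solvent, going from the gas phase to the SMD (solvation model based on density) continuum model of acetonitrile at B3LYP-D3(BJ)/def2-SVP, in electronic energy, moves the barrier, counted from the reactant at its lowest located minimum, by 0.5 kcal/mol, which counts as about the same. Turning to the other solvent, going from the gas phase to a conductor-like polarizable continuum model of toluene at B3LYP-D3(BJ)/def2-SVP, in electronic energy, moves the barrier, counted from the reactant at its lowest located minimum, by 0.4 kcal/mol, which counts as about the same. Its second model completes the set: going from the gas phase to the SMD (solvation model based on density) continuum model of toluene at B3LYP-D3(BJ)/def2-SVP, in electronic energy, moves the barrier, counted from the reactant at its lowest located minimum, by 0.1 kcal/mol, which counts as about the same.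

B: Where does the step lead?

A: The path closes with a reaction energy of 0.8 kcal/mol in electronic energy between the minima at the two ends of the path at ωB97M-V/def2-TZVP//B3LYP-D3(BJ)/def2-SVP in the gas phase. The geometry's own level has a reaction energy of 0.4 kcal/mol in electronic energy between the minima at the two ends of the path at B3LYP-D3(BJ)/def2-SVP in the gas phase. The separated products come to a reaction energy of 7.2 kcal/mol in electronic energy between the separate, relaxed molecules of the two sides at ωB97M-V/def2-TZVP//B3LYP-D3(BJ)/def2-SVP in the gas phase. The blind forecast of -12.0 kcal/mol for the reaction energy in electronic energy between the separate, relaxed molecules of the two sides at ωB97M-V/def2-TZVP//B3LYP-D3(BJ)/def2-SVP in the gas phase lies 19.2 kcal/mol under the calculated value.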